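`Cc1cn2cc(-c3nnc(-c4ccccc4)o3)nc2[c:1]([I:4])c1.[Cu:3]<-1(<-[n]2c(-c3[n]1cccc3)cccc2)[N:2]1C(=O)CCC1`

You asked what this step does to the aryl iodide. Start with the organic partner: an imidazopyridine, with a methyl group on its pyridine ring and an oxadiazole carrying a phenyl group on its imidazole ring. Iodine I4 is bonded to C1, a carbon of the pyridine ring next to the ring fusion. Here is the whole step, with that partner and the copper complex written together.

`Cc1cn2cc(-c3nnc(-c4ccccc4)o3)nc2[c:1]([I:4])c1.[Cu:3]<-1(<-[n]2c(-c3[n]1cccc3)cccc2)[N:2]1C(=O)CCC1>>[Cu:3]<-1([c:1]2cc(cn3c2nc(c3)-c2nnc(o2)-c2ccccc2)C)(<-[n]2ccccc2-c2cccc[n]12)([N:2]1C(CCC1)=O)[I:4]`

The step is an oxidative addition of an aryl halide to a neutral copper complex. Which atoms move? As drawn, Cu3-C1 and Cu3-I4 form while C1-I4 breaks. OrbMol v2 (a neural network potential) gave the energies and geometries.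

What does the metal carry at the start? The ligands of Cu3 at the start include bipyridine and a deprotonated pyrrolidinone. The pyridine rings of the bipyridine are joined directly, and each ring nitrogen lends electrons to Cu3. N2 is the ring nitrogen of the pyrrolidinone, bonded to Cu3 and next to the carbonyl carbon. In the end structure, Cu3-N2 is still there, and the bipyridine nitrogens still lend electrons to Cu3.

The drawing leaves some matters open. Do the drawn molecules start as separate partners? The two drawn molecules make up one complex at the start. Where is the aryl iodide in that complex? The aryl halide is not yet bound to Cu3 at the start, and its approach is part of the climb. Which spin state do the electrons take? All three points were computed with paired spins, as a singlet.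

Now follow the atoms along the path. C1-I4 moves from 2.07 Å in the starting form to 2.44 Å at the top of the barrier and to 3.05 Å in the final form. Cu3-C1 runs from 2.03 Å at the top of the barrier to 1.90 Å in the final form. Cu3-I4 is 2.52 Å at the top of the barrier and 2.49 Å in the final form. Now look at the angles around the metal. The angle C1-Cu3-I4 is 64° at the top of the barrier and 87° in the final form. The angle N2-Cu3-C1 goes from 88° at the top of the barrier to 84° in the final form. The pyrrolidinone nitrogen takes part as well. At the top of the barrier Cu3-N2 is 1.98 Å, in the final form 1.90 Å.

How steep is the climb? OrbMol v2 imitates ωB97M-V/def2-TZVPD; a small network taught at that level on like steps corrected its electronic energies. Here is the energy profile. Barriers are counted from the starting form, as gas-phase electronic energy, where nothing else is named. The path passes through a saddle point 24.9 kcal/mol above the start in electronic energy. A single arrangement and conformer of the partners was followed, and a lower one is not ruled out. The second minimum sits 19.9 kcal/mol above the first in electronic energy. From the final form, the path has a return barrier of 5.0 kcal/mol in electronic energy. The electronic energies hold no zero-point energy. Thermal terms stem from the uncorrected potential. With those terms added, the step has a free energy barrier of 24.5 kcal/mol at 298 K and one atmosphere (low modes after Grimme). In free energy at 298 K, the end minus the start is 18.3 kcal/mol. One nitrogen of the chelating ligand is held only loosely by copper once this step has ended.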